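`[CoH:4]<-1(<-[C-]#[O+])(<-[P:2](C)(C)C)(<-[CH:6](c2ccc(cc2)-c2cc(NC(c3ccccc3)=O)c(N)cc2)=[CH2:1]1)<-[C-:3]#[O+]`

The organic partner is a styrene unit whose vinyl group, C6-C1, is held side-on by Co4; C6 carries the aryl ring and C1 is the terminal methylene. Attached to that ring is another benzene ring bearing an amino group and a benzoylamino group, and these groups stand unchanged in the end drawing. `[CoH:4]<-1(<-[C-]#[O+])(<-[P:2](C)(C)C)(<-[CH:6](c2ccc(cc2)-c2cc(NC(c3ccccc3)=O)c(N)cc2)=[CH2:1]1)<-[C-:3]#[O+]>>[Co:4]([CH2:1][CH2:6]c1ccc(cc1)-c1ccc(c(c1)NC(=O)c1ccccc1)N)(<-[P:2](C)(C)C)(<-[C-]#[O+])<-[C-:3]#[O+]`. The exam answer begins by naming the event. The step is a hydride shift from cobalt to the inner carbon of a bound alkene. The end drawing shows a cobalt alkyl: C1 is bonded to the metal, C6 is bonded to the aryl ring, and C6-C1 joins them as a saturated link. Around the metal, the start drawing lists H4 and the alkene, and neutral donors fill the remaining sites. The ligands of Co4 at the start include trimethylphosphine and two carbon monoxide ligands. P2 is the phosphorus of that phosphine, and C3 is the carbon of a carbon monoxide ligand. Structures and energies were taken from a neural network potential named OrbMol v2; OrbMol v2 approximates ωB97M-V/def2-TZVPD, and a small network trained at that level on similar steps corrected energies and geometries alike.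

The drawing leaves several matters open. Where does P2 stand on the metal? How does the alkene lie at the start? Which spin state carries the points of the path? Does the finished alkyl keep any hold on H4?

Taking these in turn, at the start P2 stands opposite H4 on Co4, and at the end it still stands opposite H4. At the start the alkene lies across the line from Co4 to H4, so its turn is part of the climb. All three points were computed with paired spins, as a singlet. C6-H4 forms, and Co4-H4 and Co4-C6 pass into an agostic contact. At the end H4 and C6 are held by Co4 in an agostic contact that is not drawn.

With those answers in hand, the shape can be followed along the path, starting at the moving hydrogen. Its new partner comes first. At the saddle point C6-H4 is 1.62 Å, in the product form 1.22 Å. Its old partner follows. Co4-H4 moves from 1.46 Å through 1.50 Å at the saddle point to 1.65 Å. The metal's hold on the carbon receiving the hydrogen reads next. Co4-C6 comes to 2.14 Å in the transition structure, against 2.07 Å in the reactant form and 2.16 Å in the product form. The remaining links of the alkene come after that. C6-C1 passes from 1.40 Å through 1.41 Å in the transition structure to 1.49 Å, and Co4-C1 runs from 2.06 Å at the saddle to 1.96 Å in the product form. Last come the spectators on the metal. Co4-P2 passes from 2.24 Å in the reactant form to 2.15 Å at the saddle and to 2.13 Å in the product form, and Co4-C3 passes from 1.77 Å through 1.78 Å in the transition state to 1.81 Å.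

The energies finish the account. Numbers mean gas-phase electronic energy, counted from the first minimum. The step climbs a 12.9 kcal/mol barrier. One starting conformer stands behind the barrier. Forms with the ligands rearranged were not computed. The step ends 9.3 kcal/mol above its start, which leaves 3.6 kcal/mol for the reverse step. The electronic energies include no zero-point energy, and a hydrogen moves in this step. No other reactive group of the molecule was tried. Which carbon ends on cobalt was set by the drawing and not found by the calculation.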